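In `Clc1ccc(/[CH:9]=[CH:6]\[CH2:1][O:3][C:8]#[N:7])cc1>>Clc1ccc([C@H:9]([N:7]=[C:8]=[O:3])[CH:6]=[CH2:1])cc1` a para-chlorophenyl ring and one hydrogen sit on C9, one end of the cis double bond between C9 and C6. C6 bears one hydrogen and the methylene carbon C1. C1 carries the oxygen O3, and O3 is joined to C8, the carbon of a cyano group whose nitrogen is N7. The reactant is an allylic cyanate, with a chain of six atoms running from C9 to N7. The new bond N7-C9 forms and O3-C1 breaks in the same step, and the reacting atoms make up a ring of six atoms at the transition state. Along this ring, C6-C9 drops to a single bond, C1-C6 rises to a double bond, N7-C8 drops from a triple to a double bond, and C8-O3 rises to a double bond. The product is an isocyanate in which C9, now a stereocentre, bears N7 and C1 is a terminal methylene carbon. 47 reactions that we have computed ourselves make up a card (the numbers of one class's reactions, counted together) of this reaction's class: each is, as drawn, a [3,3]-sigmatropic rearrangement of an allylic cyanate or thiocyanate to an isocyanate or isothiocyanate; these reactions all start from an allyl cyanate. From member to member of the card the (Z) group on the end carbon of the allyl part of the cyanate changes; as drawn they differ in nothing else. The setting: electronic energy, ωB97M-V/def2-TZVP//B3LYP-D3(BJ)/def2-SVP, the gas phase; a barrier is measured from the minimum at the reactant end of the path. With 18.9 kcal/mol as their median, eight of ten of the card's barriers fall between 13.8 kcal/mol and 21.0 kcal/mol. With each member left out in turn, the median of the others misses its barrier by 1.7 kcal/mol on the mean and comes within two kcal/mol for 70% of them. The card's estimate for this reaction, made without it, comes to 19.0 kcal/mol. Computed for this reaction itself, the barrier is 18.4 kcal/mol. The range of eight in ten of the card's barriers has this one inside it. The estimate is 0.6 kcal/mol too high; this miss is smaller than the card's mean error, 1.7 kcal/mol. At the saddle point, for N7-C9 the card's middle eight tenths run from 2.42 Å to 2.66 Å, the card's estimate is 2.52 Å, the calculated length 2.56 Å; for O3-C1 the card's middle eight tenths run from 2.02 Å to 2.08 Å, the card's estimate is 2.04 Å, the calculated length 2.05 Å.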